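Begin at the reactant end of the path, before any bond has started to change. The molecule there is `C1CCN([C:2]([CH2:4][CH2:7][CH:3]=[CH2:5])=[CH2:9])C1`, and the other end of the path has `C1CCN([C:2](=[CH2:4])[CH2:9][CH2:5][CH:3]=[CH2:7])C1`. The step drawn here, read from left to right, is a Cope rearrangement.

What makes up the reacting part of the reactant? Six carbons form an open chain, in the order C9, C2, C4, C7, C3, C5. C9 is a methylene end, double-bonded to C2. C4 and C7 are two methylene groups joined by a single bond. C3 carries one hydrogen and is double-bonded to C5, the second methylene end.

What sits on that chain? There is one group: a saturated pyrrolidine ring of five atoms, four carbons and a nitrogen, bound through its nitrogen to C2. C2 therefore carries the ring nitrogen, C4 and C9, and it has no hydrogen. C9 and C4 stand next to that substituted carbon. C7, C3 and C5 stand further along the chain, and they bear hydrogens alone beside their chain neighbours.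

Which bonds form and which break? C5-C9 forms, joining the two methylene ends. C7-C4 breaks, parting the two inner methylene groups.

Which bonds change their order? C3-C7 rises to a double bond. C4-C2 rises to a double bond. C5-C3 drops to a single bond. C2-C9 drops to a single bond.

What stands at the product end? The chain now reads C4, C2, C9, C5, C3, C7. C4 has become a methylene end, double-bonded to C2. C9 and C5 are two methylene groups, and the link between them is the new bond. C3 keeps its one hydrogen and is double-bonded to C7, now a methylene end. The pyrrolidine ring stays on C2 through its nitrogen. Apart from their labels, the two ends of the path are the same compound, with the carbons of the chain in exchanged places.

What shape do the reacting atoms take between the two ends? At the saddle point, C2, C4, C7, C3, C5 and C9 form a ring of six atoms, in the shape of a boat.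

Counted from the minimum at the reactant end of the path, the energies are electronic, at B3LYP-D3(BJ)/def2-SVP in the gas phase; how far a bond has come is measured by the share made of its change in Wiberg bond order from end to end of the path. 36.2 kcal/mol is the barrier, -0.1 kcal/mol the reaction energy. The saddle point has C5-C9 at 2.10 Å (bond order 0.49) and C7-C4 at 2.10 Å (bond order 0.49).

At the saddle point the two forming and breaking bonds have come 50% of their way on the mean; its class, 509 steps computed alike, has a median of 49%, with eight of ten from 47% to 53%: this step lies inside that span. Cut in two at their median reaction energy, -2.0 kcal/mol, these steps part so: the half with the lower reaction energies has its saddle points at a median of 48%, the other half at 50%: in this class the bonds have come less far at the saddle points of the steps with the lower reaction energies; this step is of the half with the higher reaction energies. Beside two other classes computed alike, from the most downhill on, each with its median reaction energy and the median of how far the bonds have come at its saddle points: a 1,3-dipolar cycloaddition of an azomethine ylide to an alkene, 258 steps: -43.0 kcal/mol, 27%; a hetero-Diels-Alder reaction of a diene with a heterodienophile, 614 steps: -15.4 kcal/mol, 43%; this step's class, 509 steps: -2.0 kcal/mol, 49%. On a next step of this step's class allow for 4 points to either side of the class's median: eight of ten or more of its steps lie within that; less far the lower that next step's reaction energy.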